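`Fc1c(F)c(F)c([C:10]#[N+:8][CH-:2][C:5]2=[C:7]([CH3:3])CCC2)c(F)c1F`

B: Where does H3 stand at the transition state on its way from C3 to C10, and what does the move cost?

A: Start from the drawing: `Fc1c(F)c(F)c([C:10]#[N+:8][CH-:2][C:5]2=[C:7]([CH3:3])CCC2)c(F)c1F>>Fc1c(F)c(F)c(/[CH:10]=[N:8]/[CH:2]=[C:5]2/CCC[C:7]2=[CH2:3])c(F)c1F`.

B: How do you class it?

A: As drawn, from left to right, this step is a [1,6] shift of hydrogen from a methyl group, cis to the dipole on the far carbon of the vinyl group, to the nitrile carbon of a C-vinyl nitrile ylide, giving a 2-azatriene.

B: Which bonds have to change?

A: H3-C3 breaks and H3-C10 forms. In the same step C3-C7 rises to a double bond, C5-C2 rises to a double bond, C7-C5 drops to a single bond and C10-N8 drops from a triple to a double bond.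

B: What sits on the reacting atoms?

A: C10 carries a benzene ring with five fluorine atoms. C2 bears the formal negative charge and N8 the formal positive charge. The reactant also holds a five-membered carbon ring. C5 and C7 are both members of it.

B: Is H3 nearer C3 or C10 at the saddle point?

A: H3-C3 at the transition state, 1.31 Å, is shorter than H3-C10, 1.41 Å. The path starts from H3-C3 at 1.11 Å at the reactant end of the path and ends with H3-C10 at 1.10 Å at the product end of the path. For what comes next, the bond orders are of Wiberg's kind, in the IAO basis and the charges are IAO charges, at B3LYP-D3(BJ)/def2-SVP.

B: Then which of the two bonds to H3 has come further?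

A: H3-C10 has covered 44% of the way to its product bond order at the transition state, and H3-C3 has covered 45% of the way to its product bond order. H3-C3 and H3-C10 are about equally far along at the transition state.

B: And the carbon framework at that point?

A: The saddle point has a bond order of 1.25 for C3-C7 at the transition state, a bond order of 1.27 for C5-C2 and a bond order of 1.49 for C7-C5.

B: Where does it lie between the two ends, and does the path pause anywhere?

A: The saddle point is central, and the path has a single stage.

B: How much charge does H3 carry during the move, and what happens at the receiving carbon?

A: The calculation has 0.13 e on H3 at the reactant end of the path and 0.13 e on H3 at the transition state. For the receiving carbon it has -0.06 e on C10 at the reactant end of the path and -0.01 e on C10 at the transition state.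

B: How high is the barrier?

A: Unless something else is named, barriers are counted from the reactant at its lowest located minimum and given in electronic energy, in the gas phase, at ωB97M-V/def2-TZVP//B3LYP-D3(BJ)/def2-SVP. For this step the calculation gives a 17.9 kcal/mol barrier above the reactant at its lowest located minimum, in electronic energy at ωB97M-V/def2-TZVP//B3LYP-D3(BJ)/def2-SVP in the gas phase.

B: And where does the step end?

A: It ends with a reaction energy that comes to -23.5 kcal/mol between the reactant and the product, each at its lowest located minimum, in electronic energy at ωB97M-V/def2-TZVP//B3LYP-D3(BJ)/def2-SVP in the gas phase.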